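`COC(=O)[N-:9][N+:5](C)=[CH2:8].COB(OC)[C:6]#[CH:1]>>COB(OC)[C:6]1=[CH:1][N:9](C(=O)OC)[N:5](C)[CH2:8]1`

`COC(=O)[N-:9][N+:5](C)=[CH2:8].COC[C:6]#[CH:1]>>COC[C:6]1=[CH:1][N:9](C(=O)OC)[N:5](C)[CH2:8]1`

The two reactions shown share their class: either one, taken from left to right as drawn, is a 1,3-dipolar cycloaddition of an azomethine imine to an alkyne.

Both reactions share one partner on the left-hand side, the azomethine imine: a methylene carbon, C8, is double-bonded to N5, which carries a methyl group and a formal positive charge, and N5 is bonded to N9, which carries a methoxycarbonyl group and a formal negative charge. The second partner on the left-hand side of each member is an alkyne whose terminal carbon C1 bears a hydrogen and whose inner carbon C6 bears the varied group. On the right-hand side of each reaction stands one molecule, and the formal charges on N5 and N9 are gone. This molecule holds a five-membered ring. The ring runs C6, C1, N9, N5, C8 and back to C6. Two bonds are new in both reactions: C8-C6 and N9-C1 form. C8-N5 drops to a single bond. C6-C1, drawn triple on the left-hand side, is drawn double on the right-hand side. No bond is gone altogether.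

The one group that is changed sits on C6. In the dimethoxyboryl member it is a boron atom bearing two methoxy groups, bonded to C6 through boron; in the methoxymethyl member it is a methylene carbon bearing one methoxy group, bonded to C6 through that carbon. On both sides of each reaction the group stands on C6 itself, an atom whose bonds change: on the left-hand side as a substituent of the alkyne, on the right-hand side as a substituent of the ring.

The reaction energies compared are electronic ones, from the single level B3LYP-D3(BJ)/def2-SVP; a reaction energy is, for both members, the difference between the separate, relaxed molecules of the two sides, left-hand side subtracted from right-hand side; a difference of 1.0 kcal/mol or less is too close to call; above that, the lower reaction energy is the more negative or less positive one; reactants and products keep their gas-phase structures, and the solvent model is applied to these in a single-point calculation.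

In the gas phase the dimethoxyboryl member shows a reaction energy of -62.9 kcal/mol, the methoxymethyl member one of -70.8 kcal/mol: the methoxymethyl member is lower in reaction energy by 7.9 kcal/mol.

The dimethoxyboryl member has a reaction energy of -59.6 kcal/mol in a conductor-like polarizable continuum model of toluene, the methoxymethyl member one of -67.5 kcal/mol: a difference of 7.9 kcal/mol, and the methoxymethyl member lies lower.

Run the methoxymethyl member's reaction forwards and the dimethoxyboryl member's backwards, on paper: the energy of that exchange is the methoxymethyl member's reaction energy less the dimethoxyboryl member's.

As the medium changes, the dimethoxyboryl member's reaction energy shifts by +3.3 kcal/mol, the methoxymethyl member's by +3.3 kcal/mol: the difference stays at -7.9 kcal/mol, the same to the tenth.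

In this class, where 263 pairs of 257 reactions are counted, the median sizes are 3.1 kcal/mol for the shift of a reaction energy and 0.3 kcal/mol for the change of a difference; in eight pairs out of ten the change stays at 0.7 kcal/mol or less; 197 pairs can be ranked in the gas phase, and in the conductor-like model of toluene the ranking is unchanged in 191, reversed in none and lost, as too close, in 6; this pair is one of the pairs counted for the class.

On a further pair from this class, carry the difference in the gas phase over unchanged; eight times out of ten the difference in the conductor-like model of toluene lies within 0.7 kcal/mol of that; in 191 of the 197 ranked pairs the lower member stays the same; a difference changes by 0.3 kcal/mol in the median, a reaction energy on its own shifts by 3.1 kcal/mol: at least twice as much; the counts compare one setting with the other and give no verdict on the continuum model.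

In this pair the difference is the same to the tenth at both settings, within the rule's 0.7 kcal/mol; in the gas phase as in the conductor-like model of toluene, the lower reaction energy belongs to the methoxymethyl member.

How often such an estimate holds was counted on some computed cases of the class; for further cases it may hold less often.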